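Bonds to make and break in `N/C=[CH:7]\[C:3]([OH:4])=[CH2:8]>>[H]/[O+:4]=[C-:3]\[CH2:8]/[CH:7]=C\N`: C7-C8 forms and C3-C7 breaks. A carbon-carbon bond forms, a carbon-carbon bond breaks, a carbon-oxygen single bond becomes a double bond and a carbon-carbon double bond becomes a single bond: this pattern the step shares with the other members of its class, steps that start from one molecule, all from a public data set, all recomputed at one level. The sorting looks at the changing bonds and at which of them share an atom, at nothing beyond in the molecule; the members hold up to 10 non-hydrogen atoms.

What is the starting molecule? It is an open chain of four carbons with two double bonds. C8 is a terminal methylene, double-bonded to C3. C3 carries the hydroxyl group, with O4 as its oxygen, and a single bond to C7. C7 bears one hydrogen and is double-bonded to the fourth carbon, which holds the amino group.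

Which atom changes its partner? C7 does, and the amino-bearing carbon stays attached to it. C7 starts on C3 and ends on C8, the neighbour of C3. At the saddle point, C3, C7 and C8 form a three-membered ring, and O4 lies outside it.

What becomes of the remaining bonds at C3? C3-C8 drops to a single bond, and C3-O4 rises to a double bond.

What is new in the product? C8 is now a methylene group joining C3 to C7. C3 has two neighbours, O4 and C8, and bears a formal negative charge. O4 bears its hydrogen and a formal positive charge.

One level throughout, B3LYP-D3(BJ)/def2-SVP, gas phase, geometries and harmonic frequencies included; in this class one molecule passes through the saddle point; each barrier is taken from the minimum at the reactant end of the path. No vibration is ever at rest; what all of them keep at absolute zero is the zero-point energy, and its change enters the barrier. In electronic energy the barrier is 69.3 kcal/mol, with zero-point energy 66.9 kcal/mol: this step's correction comes to -2.4 kcal/mol. Over 65 counted steps of the class: a median correction of -1.9 kcal/mol, -2.5 kcal/mol to -1.4 kcal/mol for four in five; this step's correction lies inside that range. To estimate a further step of this class, take 1.9 kcal/mol off its electronic barrier and expect to be within 0.6 kcal/mol, as for at least four in five counted steps. For this step the median correction gives 67.4 kcal/mol, the computed barrier 66.9 kcal/mol: a gap of 0.5 kcal/mol, inside the margin.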